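`C[N-:2][N+:3]#[C:7]c1ccc(F)cc1.Br[C:4]#[CH:8]`

The bonds to be made are C7-C4 and N2-C8, and none is to be broken outright, in the labelled reaction `C[N-:2][N+:3]#[C:7]c1ccc(F)cc1.Br[C:4]#[CH:8]>>C[n:2]1[n:3][c:7](-c2ccc(F)cc2)[c:4](Br)[cH:8]1`. The step drawn here, read from left to right, is a 1,3-dipolar cycloaddition of a nitrile imine to an alkyne. The nitrile imine `C[N-:2][N+:3]#[C:7]c1ccc(F)cc1` is an open chain. A methyl group stands on N2, which carries the formal negative charge; then comes N3, which carries the formal positive charge; then comes C7, joined to N3 by a triple bond. C7 bears a fluorophenyl group, with the fluorine para to the point of attachment. The alkyne `Br[C:4]#[CH:8]` has two carbons joined by a triple bond: C4 carries a bromine atom and C8 a hydrogen atom. Each partner brings two reacting atoms. In the nitrile imine these are N2 and C7, the two ends of the chain of three atoms; in the alkyne they are C4 and C8. N3 gains no new partner. As drawn, C7 pairs with C4, the carbon that carries bromine, and N2 pairs with C8, the carbon that carries hydrogen. C7-N3 and C4-C8 are triple bonds as drawn in the reactants; in the product both are bonds of the ring, and neither is triple. The nitrogen-nitrogen bond, the carbon-bromine bond, the carbon-fluorine bond and the fluorophenyl ring are drawn on both sides. What is new in the product `C[n:2]1[cH:8][c:4](Br)[c:7](-c2ccc(F)cc2)[n:3]1` is a five-membered ring, a pyrazole, running N2, N3, C7, C4, C8 and back to N2. In it N2 bears the methyl group, C7 the fluorophenyl group, C4 the bromine atom and C8 the hydrogen atom, and no formal charge is drawn on N2 or N3. Both barriers are electronic energies in the gas phase, counted from the separated molecules, on geometries from B3LYP-D3(BJ)/def2-SVP. This step's barrier is 4.3 kcal/mol at B3LYP-D3(BJ)/def2-SVP and 6.5 kcal/mol at B3LYP-D3(BJ)/def2-TZVP: it moves by +2.2 kcal/mol. Its class, 103 steps computed alike, has a median of +2.5 kcal/mol for that change, with eight of ten from +2.0 kcal/mol to +3.6 kcal/mol: this step lies inside that span. A next step of this class computed alike: its barrier at B3LYP-D3(BJ)/def2-SVP plus the class's median, give or take 1.1 kcal/mol, is what to expect at B3LYP-D3(BJ)/def2-TZVP: it held in eight of ten or more of these steps. This step's own sum, 6.8 kcal/mol, misses its barrier at B3LYP-D3(BJ)/def2-TZVP by 0.3 kcal/mol: within the allowance.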